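What do the structures as drawn actually establish? The step is `C[C:7](=C\[O-])/[N+:3](=[CH:5]/N)[CH3:2]>>C/[C:7](C=O)=[N:3]\[CH:5](N)[CH3:2]`. On the left, N3 carries the formal positive charge and three carbon neighbours: the methyl carbon C2, then C5 and C7. C5 is double-bonded to N3 and bears an amino group and a hydrogen. C7 bears a methyl group and is double-bonded to a carbon that holds the negatively charged oxygen.

On the right, C2 sits on C5, N3 has two carbon neighbours, and C7 bears a formyl group. So the methyl group passes from N3 to C5: the new bond C5-C2 forms and C2-N3 breaks. C7-N3 and the carbon-oxygen bond rise to double bonds, and C5-N3 and the bond from C7 to the oxygen-bearing carbon drop to single bonds.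

Any number for this shift needs a geometry, and which one? The saddle point and the minima on both sides were optimised at B3LYP-D3(BJ)/def2-SVP, and the other levels are single points on those geometries. At that saddle point C2, N3 and C5 form a ring of three, and C7-N3 lies outside it.

Two things remain open. How high is the barrier, and how far does its value depend on the level chosen? One convention must stand before any energy: unless something else is named, an energy here is an electronic energy at B3LYP-D3(BJ)/def2-SVP in the gas phase, and a barrier is counted from the minimum at the reactant end of the path.

Start with the second question, one level at a time. Going from B3LYP-D3(BJ)/def2-SVP to M06-2X/def2-TZVP//B3LYP-D3(BJ)/def2-SVP, in electronic energy in the gas phase, moves the barrier, counted from the minimum at the reactant end of the path, by 0.9 kcal/mol, which counts as about the same. The remaining level needs its own check: going from B3LYP-D3(BJ)/def2-SVP to ωB97M-V/def2-TZVP//B3LYP-D3(BJ)/def2-SVP, in electronic energy in the gas phase, lowers the barrier, counted from the minimum at the reactant end of the path, by 2.5 kcal/mol.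

Those are differences, so what is the height itself? For the passage of the methyl group from N3 to C5, the barrier in electronic energy above the minimum at the reactant end of the path in the gas phase, always with the saddle point and the minima on both sides as optimised at B3LYP-D3(BJ)/def2-SVP, comes to 47.9 kcal/mol at B3LYP-D3(BJ)/def2-SVP, 47.0 kcal/mol at M06-2X/def2-TZVP and 45.4 kcal/mol at ωB97M-V/def2-TZVP.

One question is left: where does the product end of the path lie against the reactant end? The calculation has a reaction energy in electronic energy between the minima at the two ends of the path at B3LYP-D3(BJ)/def2-SVP in the gas phase that comes to -19.4 kcal/mol. The single points on the same geometries carry a reaction energy in electronic energy between the minima at the two ends of the path at M06-2X/def2-TZVP//B3LYP-D3(BJ)/def2-SVP in the gas phase that comes to -24.8 kcal/mol, and next to it a reaction energy in electronic energy between the minima at the two ends of the path at ωB97M-V/def2-TZVP//B3LYP-D3(BJ)/def2-SVP in the gas phase that comes to -29.1 kcal/mol.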